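Student: When a paper quotes a barrier for a step like this one, how does that number move when the level of theory is changed?

Tutor: Start with the bonds, in the labelled reaction `C1O[C@H]1[C@@H:5]1[O:7][CH2:3]1>>C1O[C@H]1[CH2:5][O+:7]=[CH-:3]`. C5-H3 forms, C3-H3 breaks and C3-C5 breaks. The reactant `C1O[C@H]1[C@H:5]1[CH2:3][O:7]1` carries two epoxide rings joined by a carbon-carbon bond, and only the ring made of C3, C5 and O7 takes part. H3 leaves C3 and arrives on the neighbouring C5, while the ring bond between these two carbons is lost. O7 stays bonded to both carbons, so the product `[CH-:3]=[O+:7][CH2:5][C@H]1CO1` is an open chain at this end, drawn with a positive formal charge on O7 and a negative one on C3; the other epoxide is carried along untouched. At the saddle point the reacting atoms form a ring of three atoms.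

How high is the climb for such a step, and what does it come to when another functional or basis set is applied? Before any energy, the convention: barriers are counted from the minimum at the reactant end of the path; unless something else is named they are given in electronic energy, in the gas phase, at B3LYP-D3(BJ)/def2-SVP. The saddle point and the minima on both sides were optimised there, and every other level is a single point on those geometries.

For the climb itself, the calculation gives a barrier of 79.6 kcal/mol in electronic energy above the minimum at the reactant end of the path at B3LYP-D3(BJ)/def2-SVP in the gas phase. For the product end it gives a reaction energy of 45.6 kcal/mol in electronic energy between the minima at the two ends of the path at B3LYP-D3(BJ)/def2-SVP in the gas phase.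

Now keep the functional and the basis set and leave out the dispersion term. The calculation then gives a barrier of 79.9 kcal/mol in electronic energy above the minimum at the reactant end of the path at B3LYP/def2-SVP//B3LYP-D3(BJ)/def2-SVP in the gas phase. As for the shift, going from B3LYP-D3(BJ)/def2-SVP to B3LYP/def2-SVP//B3LYP-D3(BJ)/def2-SVP, in electronic energy in the gas phase, moves the barrier, counted from the minimum at the reactant end of the path, by 0.3 kcal/mol, which counts as about the same. The product end comes out with a reaction energy of 45.8 kcal/mol in electronic energy between the minima at the two ends of the path at B3LYP/def2-SVP//B3LYP-D3(BJ)/def2-SVP in the gas phase.

Next, change both functional and basis set. Here the calculation gives a barrier of 78.8 kcal/mol in electronic energy above the minimum at the reactant end of the path at M06-2X/def2-TZVP//B3LYP-D3(BJ)/def2-SVP in the gas phase, and for the product end a reaction energy of 48.5 kcal/mol in electronic energy between the minima at the two ends of the path at M06-2X/def2-TZVP//B3LYP-D3(BJ)/def2-SVP in the gas phase. As for your question at this last level, going from B3LYP-D3(BJ)/def2-SVP to M06-2X/def2-TZVP//B3LYP-D3(BJ)/def2-SVP, in electronic energy in the gas phase, moves the barrier, counted from the minimum at the reactant end of the path, by 0.8 kcal/mol, which counts as about the same.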